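`c1ccc(C[C@H:4]2[CH:2]=[CH:5][CH2:7]2)cc1>>c1ccc(C/[CH:4]=[CH:2]/[CH:5]=[CH2:7])cc1`

`Clc1ccc([C@H:4]2[CH:2]=[CH:5][CH2:7]2)cc1>>Clc1ccc(/[CH:4]=[CH:2]/[CH:5]=[CH2:7])cc1`

Each of the two reactions drawn here, read from left to right, is an electrocyclic ring opening of a cyclobutene.

Both reactants share one core: each is a cyclobutene, a four-membered carbon ring holding one double bond. The labels run the same way round that ring in both molecules: C2 and C5 are the alkene carbons, C7 is the ring methylene, and C4 is the ring carbon that bears a hydrogen and the substituent. The single bond C4-C7 breaks, and the ring opens. C4-C2 rises to a double bond, C5-C7 rises to a double bond, and C2-C5 drops to a single bond. The one group that differs stands on C4, an end of the bond that breaks. In the benzyl member, C4 carries a methylene that links it to an unsubstituted phenyl ring. In the 4-chlorophenyl member, a benzene ring is bonded directly to C4, with chlorine on the ring carbon opposite that attachment. Each product is an open-chain diene running along C4, C2, C5 and C7, with C7 as its terminal methylene and the group on C4 drawn trans across the C4-C2 double bond.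

The two barriers have the same kind of zero: the reactant at its lowest located minimum; the geometries come from the gas phase for both media; every barrier below is an electronic energy at B3LYP-D3(BJ)/def2-SVP; two barriers that lie 1.0 kcal/mol or less apart count as too close to call. The barriers in the gas phase are 33.4 kcal/mol for the benzyl member and 27.3 kcal/mol for the 4-chlorophenyl member: the two lie 6.1 kcal/mol apart, and the 4-chlorophenyl member has the lower barrier. For the benzyl member the barrier in a conductor-like polarizable continuum model of acetonitrile is 33.0 kcal/mol, for the 4-chlorophenyl member it is 27.2 kcal/mol; between the two lies a gap of 5.8 kcal/mol, the 4-chlorophenyl member being the lower. With the change of medium the benzyl member's barrier moves by -0.4 kcal/mol and the 4-chlorophenyl member's by -0.1 kcal/mol; the gap, the 4-chlorophenyl member's barrier less the benzyl member's, goes from -6.1 kcal/mol to -5.8 kcal/mol: a move of 0.3 kcal/mol. For the 177 pairs counted in this class, which 120 reactions make up, barriers move by 0.2 kcal/mol in the median, gaps by 0.2 kcal/mol, each taken without its sign; in eight of ten pairs the gap moves by 0.4 kcal/mol at most; the order that is called in the gas phase, in 110 pairs, stands in the conductor-like model of acetonitrile in 108, is turned round in none and is too close to call in 2; the count takes in this pair too. With a further pair of the class in view, the estimate of the gap in the conductor-like model of acetonitrile is the gap in the gas phase, to within 0.4 kcal/mol in eight cases of ten; the barriers themselves move no further in this class: 0.2 kcal/mol in the median against 0.2 kcal/mol; none of these numbers says how accurate the continuum model is. The gap of this pair moves by 0.3 kcal/mol, which lies within the 0.4 kcal/mol that covers eight cases of ten; the 4-chlorophenyl member has the lower barrier in the gas phase and in the conductor-like model of acetonitrile alike: the order holds.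

How often such an estimate holds was counted on some computed cases of the class; for further cases it may hold less often.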